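In `C[C:6]1=[CH:4][S:2][C@H:7]1c1ccccn1>>C/[C:6]([CH:4]=[S:2])=[CH:7]\c1ccccn1`, the groups on and next to the reacting atoms can be read from the drawing: C7 carries one hydrogen and a pyridine ring, attached through the ring carbon next to nitrogen, and its neighbour C6 carries a methyl group. As drawn, from left to right, this step is a four-electron ring opening of a 2H-thiete. The reactant contains a four-membered ring of one sulfur and three carbon atoms. Within that ring, S2 is singly bonded to C4 and C7, C4 bears one hydrogen and is doubly bonded to C6, and C6 is singly bonded to C7. C7 is a stereocentre, drawn with one defined configuration. The product is an open-chain thioaldehyde whose only ring is the pyridine. On the way to it, S2-C7 breaks, and no atom pair gains a bond that it lacked. S2-C4 rises to a double bond, which gives the thioaldehyde group at C4. C4-C6 drops to a single bond. C6-C7 rises to a double bond, which makes C7 an alkene carbon and removes its stereocentre. This new double bond is drawn with the pyridine ring and the methyl group on the same side.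

All energies are electronic energies in the gas phase; each reaction energy is taken between the reactant and the product, each at its lowest located minimum; both levels are run on one set of geometries, from B3LYP-D3(BJ)/def2-SVP. From M06-2X/def2-TZVP to ωB97M-V/def2-TZVP this step's reaction energy goes from -5.1 kcal/mol to -3.0 kcal/mol; that is a shift of +2.1 kcal/mol. In this class, with 106 steps counted, the shift has a median of +1.4 kcal/mol, eight of ten from +0.6 kcal/mol to +2.1 kcal/mol; among those counted, this step lies at the upper end of that span. With a further step of this class in hand, add 1.4 kcal/mol to its reaction energy at M06-2X/def2-TZVP to estimate the one at ωB97M-V/def2-TZVP, with a margin of 0.8 kcal/mol, that span's farthest reach from its median; that margin is on the change of level alone; 0.8 kcal/mol of margin on a median of 1.4 kcal/mol is more than half: what carries to a further step is the direction of the shift more than its size. Applied to this step, the rule turns -5.1 kcal/mol into -3.7 kcal/mol (plus 1.4 kcal/mol), where ωB97M-V/def2-TZVP gives -3.0 kcal/mol, a gap of 0.7 kcal/mol, inside the margin; taken over unchanged, the value at M06-2X/def2-TZVP would lie 2.1 kcal/mol from the one at ωB97M-V/def2-TZVP.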